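The groups at the reacting atoms can be read straight from the reaction as drawn, `Clc1ccc([CH:3]=[N+:1]=[N-:7])cc1.C[C:8]1=[CH:5]C1>>C[C@:8]12C[C@H:5]1[C@@H:3](c1ccc(Cl)cc1)[N:1]=[N:7]2`. The step drawn here, read from left to right, is a 1,3-dipolar cycloaddition of a diazo compound to an alkene.

The diazo compound is `Clc1ccc([CH:3]=[N+:1]=[N-:7])cc1`. Its carbon end, C3, carries one hydrogen and a phenyl ring, and that ring bears a chlorine para to C3. The chain of C3, N1 and N7 is drawn with a double bond C3-N1 and a double bond N7-N1. The formal positive charge stands on N1 and the formal negative charge on N7, the terminal atom, which carries no substituent. The alkene is `C[C:8]1=[CH:5]C1`, a cyclopropene: a three-membered ring of C8, C5 and one methylene carbon, with the double bond C5-C8 inside that ring. C8 carries a methyl group and C5 carries one hydrogen, and the methylene carbon is bonded to both of them. The two alkene carbons therefore differ as drawn: one bears the methyl group, the other a hydrogen.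

The product is `C[C@:8]12C[C@H:5]1[C@@H:3](c1ccc(Cl)cc1)[N:1]=[N:7]2`. Two bonds form. The new bond C3-C5 joins the aryl-bearing carbon of the diazo compound to the hydrogen-bearing carbon of the alkene, and the new bond N7-C8 joins the terminal nitrogen to the methyl-bearing carbon. C3-N1 drops to a single bond, and C5-C8 drops to a single bond. N7-N1 is drawn as a double bond on both sides of the arrow, and the product carries no formal charge on N1 or N7. As drawn, the product holds a five-membered ring of C3, N1, N7, C8 and C5, which shares the C5-C8 edge with the three-membered ring of the former alkene. In that product C3 bears its hydrogen and the chlorophenyl ring, C5 its hydrogen, and C8 its methyl group, and the structure is drawn with a defined configuration at each of these three carbons. At the saddle point, the reacting atoms C3, N1, N7, C8 and C5 form a ring of five atoms.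

How far a bond has come means the share that it has made of its change in Wiberg bond order between the path's two ends; energies are electronic, at B3LYP-D3(BJ)/def2-SVP, in the gas phase, counted from the complex of the two partners. 13.4 kcal/mol up to the saddle point, -47.4 kcal/mol from end to end of the path. At the saddle point C3-C5 measures 2.33 Å (bond order 0.26) and N7-C8 measures 2.34 Å (bond order 0.23). At the saddle point the two forming bonds have come 25% of their way on the mean; its class, 657 steps computed alike, has a median of 34%, with eight of ten from 27% to 39%: this step lies under the lower end of that span. Halved at the median of their reaction energies, -23.3 kcal/mol, these steps show a median of 32% at the saddle points of the more downhill half and of 37% in the other half: in this class the bonds have come less far at the saddle points of the more downhill steps; this step is of the more downhill half. Three classes computed alike, in the order of their median reaction energies, each with that median and with the median of how far the bonds have come at its saddle points: 223 steps of the kind a 1,3-dipolar cycloaddition of a nitrone to an alkyne: -43.3 kcal/mol, 31%; this step's own class, 657 steps: -23.3 kcal/mol, 34%; 210 steps of the kind a Diels-Alder reaction of an azine with an alkene: -7.0 kcal/mol, 42%. Eight of ten or more of the steps of this step's class keep within 7 points of its median; allow for as much on a next step of the class; less far the more downhill that next step is. On the same geometries the more reliable ωB97M-V/def2-TZVP gives this step a reaction energy of -56.3 kcal/mol. At ωB97M-V/def2-TZVP the median reaction energy for this step's class would be about -31 kcal/mol in place of -23.3 kcal/mol. At ωB97M-V/def2-TZVP the median reaction energy for the Diels-Alder reaction of an azine with an alkene would be about -13 kcal/mol in place of -7.0 kcal/mol.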